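How high is the barrier when an aryl ring swings through the plane of its neighbour? A neural network potential named OrbMol v2 supplied both geometries and energies. I turn to the drawings and read them atom by atom.

`C=CCn1c2ccc[n:4][c:7]2[n:3](-[c:1]2[c:2]3c(cc[cH:5]2)CCCC3)[c:6]1=O`, molecule A, comes first. I see a pyridine ring fused to a cyclic urea, with an allyl group on the nitrogen far from N3. A benzene ring hangs on N3, and it carries a saturated carbon ring along one edge. Around N3-C1 of molecule A, C7 belongs to a fused ring, C6 bears a carbonyl oxygen, C2 belongs to a fused ring and C5 bears a hydrogen. The ring on N3 is the part I watch.

`CC(C)(C)c1cc(NC(=O)NCc2ccccc2Sc2ccc3n[n:10][c:13](-[c:15]4[c:9]([S:14][CH3:11])ccc[cH:12]4)[n:16]3c2)n(-c2cccc(O)c2)n1`, molecule B, comes next. C13 sits in a triazole ring fused to a pyridine, and C15 opens a benzene ring. S14 carries a methyl group. A sulfur bridge leaves the pyridine ring for a benzyl urea, and that urea ends on a pyrazole with a tert-butyl group and a hydroxyphenyl group. Around C15-C13 of molecule B, C9 bears a sulfur substituent, C12 bears a hydrogen, N16 belongs to a fused ring and N10 is bare. I set that distant chain aside for now.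

`N#Cc1c[cH:18][c:20](-[n:23]2[c:21]3ccncc3n[c:22]2[S:19]C2(C(=O)O)CCC2)[c:17]2ccccc12`, molecule C, comes last. N23 sits in an imidazole ring fused to a pyridine, and C20 belongs to a naphthalene with a cyano group across the ring. S19 leads on to a cyclobutane that carries a carboxylic acid. Next to the axis of molecule C, C22 bears a sulfur substituent, C21 belongs to a fused ring, C17 belongs to a fused ring and C18 bears a hydrogen.

I lay the drawings side by side. Each shows a biaryl-type turn through the plane. How do the barriers rank? I walk through each turn before I touch an energy.

I start with the urea ring swinging past the benzene edge. In the flat form of molecule A C7 lines up with C5, and C6 with C2. Where C7 of molecule A passes C5, N4···H5 closes to 1.97 Å at the transition state. At the saddle point the twist of one ring against the other of molecule A comes to 7°; it is about 65° before the turn and about 75° after the turn.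

Now I follow the triazole and its benzene neighbour. At the transition state C9 of molecule B faces N10 and C12 faces N16. A turn about S14-C9 of molecule B comes with the motion. At the transition state, where C9 of molecule B meets N10, H11···N10 is down to 2.53 Å. The twist about C15-C13 of molecule B goes from about 55° before the turn to 4° at the saddle and to about 40° after the turn.

I finish with the naphthalene and the imidazole ring. At the transition state C22 of molecule C faces C18 and C21 faces C17. At the transition state, where C22 of molecule C meets C18, S19···H18 is down to 2.33 Å. The angle between the two ring planes of molecule C reads 18° at the saddle point, against about 75° before the turn and about 70° after the turn.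

I keep the method in mind. The potential aims to copy ωB97M-V with def2-TZVPD. I also keep count of the paths in hand. One saddle point was computed per molecule, and more may exist. Now I go to the energies.

Barriers start from the starting form, in gas-phase electronic energy. I read a climb of 21.9 kcal/mol to the saddle point for molecule A. A single starting conformer stands behind each barrier. Then I read a climb of 9.3 kcal/mol to the saddle point for molecule B, and after it I take a saddle point 29.4 kcal/mol above the start for molecule C.

I check the far ends of each path as well. The end of molecule A lies at 0.7 kcal/mol against the start, which counts as level. The end of molecule B lies 5.9 kcal/mol above the start. End minus start of molecule C comes to 0.7 kcal/mol, and the two count as level.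

I can now write down the order. Ranked by rising barrier: molecule B, molecule A, molecule C. I look again at the whole of each drawing, with its chains and outer rings. The molecules differ in more than the groups beside the axis.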